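On the board we have `NC(=O)[c:5]1nc[cH:8][n:4][n:9]1.Clc1ccc(C[C:1]#[CH:6])cc1>>NC(=O)[c:5]1nc[cH:8][c:1](Cc2ccc(Cl)cc2)[cH:6]1.[N:4]#[N:9]`. Let us read the groups off the drawing. The first reactant, `NC(=O)[c:5]1nc[cH:8][n:4][n:9]1`, has a six-membered ring with three nitrogens in it. The carboxamide group sits directly on C5, with N9 on one side of that carbon and an unlabelled ring nitrogen on the other. N9 is bonded to N4, and N4 to C8, and C8 bears a hydrogen as its only substituent. On the alkyne, C6 is the terminal carbon with its hydrogen, and C1 carries the methylene group that links to the chlorophenyl ring.

Two bonds form as drawn: C5-C6 and C8-C1. Two bonds break: C5-N9 and N4-C8. N4 and N9 leave as dinitrogen, and C5, C6, C1 and C8 all stand in the product ring, with the carboxamide group still on C5.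

We optimise the saddle point and the minima on both sides at B3LYP-D3(BJ)/def2-SVP, and every other level is a single point on those geometries. As drawn, from left to right, this step is a Diels-Alder reaction of a triazine or pyridazine with an alkyne in which dinitrogen leaves in the same kinetic step. From the saddle point the path followed at this level leads down to the aromatic ring and dinitrogen and passes the bicyclic adduct's geometry without stopping at a minimum.

Now we put two questions to this one saddle point. What does going from the geometry's own level to each of the other levels do to the barrier? And how high is the barrier at each of them?

The setting, unless another is named: electronic energy, B3LYP-D3(BJ)/def2-SVP, the gas phase, with a barrier measured from the separated molecules. We begin with the level that changes the basis set alone. Set against B3LYP-D3(BJ)/def2-SVP, B3LYP-D3(BJ)/def2-TZVP//B3LYP-D3(BJ)/def2-SVP raises the barrier, counted from the separated molecules, by 3.1 kcal/mol; both barriers are in electronic energy in the gas phase. Next we take the level with another functional as well. Set against B3LYP-D3(BJ)/def2-SVP, ωB97M-V/def2-TZVP//B3LYP-D3(BJ)/def2-SVP raises the barrier, counted from the separated molecules, by 3.5 kcal/mol; both barriers are in electronic energy in the gas phase.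

Now the barriers themselves, in the same order of levels. In the calculation, on the geometries optimised at B3LYP-D3(BJ)/def2-SVP, the saddle point's and those of the minima on both sides, the barrier in electronic energy above the separated molecules in the gas phase comes to 16.1 kcal/mol at B3LYP-D3(BJ)/def2-SVP, 19.2 kcal/mol at B3LYP-D3(BJ)/def2-TZVP and 19.6 kcal/mol at ωB97M-V/def2-TZVP.

What about the two ends of the step, the separate molecules on each side? Starting from the geometry's own level, the calculation has a reaction energy of -105.7 kcal/mol between the separate, relaxed molecules of the two sides, in electronic energy at B3LYP-D3(BJ)/def2-SVP in the gas phase. Next on our list stands a reaction energy of -105.1 kcal/mol between the separate, relaxed molecules of the two sides, in electronic energy at B3LYP-D3(BJ)/def2-TZVP//B3LYP-D3(BJ)/def2-SVP in the gas phase. The remaining level brings a reaction energy of -107.5 kcal/mol between the separate, relaxed molecules of the two sides, in electronic energy at ωB97M-V/def2-TZVP//B3LYP-D3(BJ)/def2-SVP in the gas phase.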